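Start at the reactant end of the path, and look at what is drawn there. The reaction as a whole reads `[NH:5]=[CH2:3].C=[C:7](C)[CH:8](NC)[NH2:6]>>[H]/[N:6]=[CH:8]/NC.C=[C:7](C)[CH2:3][NH2:5]`. You have two partners. One of them, `[NH:5]=[CH2:3]`, is a carbon-nitrogen double bond between C3 and N5, with hydrogens on both atoms. The other, `C=[C:7](C)[CH:8](NC)[NH2:6]`, is built around C8, which carries one hydrogen, a methylamino group, the nitrogen N6 and the alkene carbon C7. C7 in turn holds a methyl group and, through its double bond, a methylene end. N6 holds two hydrogens, and one of them is named H6.

What has to change to reach the right-hand side? Read it off the drawing. C3-C7 is a new bond, and N5-H6 is a new bond. C7-C8 breaks, and H6-N6 breaks. C8-N6 rises to a double bond, and C3-N5 drops to a single bond. So two bonds form and two break, and you are left with `[H]/[N:6]=[CH:8]/NC`, where C8 keeps its methylamino group and N6 keeps one hydrogen, and `C=[C:7](C)[CH2:3][NH2:5]`, where C3 with its nitrogen N5 now stands on C7. At the transition state the reacting atoms form a ring of six atoms: C3, C7, C8, N6, H6 and N5.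

What stays open? Where on the path does the transition state lie? How high is it? Do these bonds change together, or one after the other?

You need two conventions for the numbers. Energies are given in electronic energy at B3LYP-D3(BJ)/def2-SVP in the gas phase, unless something else is named, and a barrier is counted from the complex of the two partners. Bond orders are Wiberg bond orders in the IAO basis.

Now walk along the path. Take a point on the climb and look at the four bonds around the ring: the two new ones, C3-C7 and N5-H6, and the two that break, C7-C8 and H6-N6. 25% into the stretch of the path in which the bonds change, the electronic energy at B3LYP-D3(BJ)/def2-SVP in the gas phase stands at 34.6 kcal/mol above the complex of the two partners; C3-C7 is 2.51 Å long (bond order 0.07), N5-H6 is 1.80 Å long (0.10), C7-C8 is 1.96 Å long (0.71), H6-N6 is 1.04 Å long (0.82).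

Keep your eye on those four bonds as you go on to the top of the profile. Where is that top? The transition state lies at 55% of the stretch of the path in which the bonds change. And how does that position read in terms of the bonds? Judged by how far the bond changes have come, the transition state is early. How high is it, then? The climb to the saddle point comes out as a barrier of 49.3 kcal/mol in electronic energy above the complex of the two partners at B3LYP-D3(BJ)/def2-SVP in the gas phase. Right beside it stands a barrier of 60.3 kcal/mol in electronic energy above the complex of the two partners at ωB97M-V/def2-TZVP//B3LYP-D3(BJ)/def2-SVP in the gas phase.

Now the sequence. How many stages does the path have? The path has a single stage. Do the bonds move as one? Take C7-C8 as your reference: along the path C3-C7 lags behind C7-C8, and along the path C7-C8 changes before H6-N6. What about H6, passing from N6 to N5? Along the path H6-N6 and N5-H6 change together.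

Go on past the saddle point and look once more at the four bonds. Which nitrogen holds H6 now? 74% into the stretch of the path in which the bonds change, the electronic energy at B3LYP-D3(BJ)/def2-SVP in the gas phase stands at 27.9 kcal/mol above the complex of the two partners; C3-C7 is 2.01 Å long (bond order 0.73), N5-H6 is 1.05 Å long (0.74), C7-C8 is 2.51 Å long (0.06), H6-N6 is 1.57 Å long (0.18). The point at 74% of that stretch is not the path's end: its energy stands 50.5 kcal/mol above the minimum at the product end of the path. The calculation gives a -22.6 kcal/mol reaction energy in electronic energy between the minima at the two ends of the path at B3LYP-D3(BJ)/def2-SVP in the gas phase.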